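`O=Cc1cc[n:1][c:7]([N:9]=[N+:4]=[N-:2])c1`

Start with what stands on the reacting atoms. The ring nitrogen N1 carries no substituent. Its neighbour C7 carries the azide group, a chain of three nitrogens: N9 is bonded to C7, N4 stands in the middle with a formal positive charge, and N2 stands at the end with a formal negative charge. The reactant is `[N-]=[N+]=Nc1cc(C=O)ccn1`; with its labels it is `O=Cc1cc[n:1][c:7]([N:9]=[N+:4]=[N-:2])c1`. On its other side, C7 has a ring carbon bearing hydrogen as its neighbour, and the next ring carbon carries the aldehyde group. That carbon lies across the six-membered ring from N1, and the aldehyde group is attached to none of the reacting atoms.

The whole change happens inside this one molecule. The end of the azide chain swings round to the ring nitrogen, and N1-N2 forms as the new bond. No bond breaks. C7-N9, a single bond in the reactant, gains double-bond character.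

The product is `O=Cc1ccn2nnnc2c1`, or with labels `O=Cc1cc[n:1]2[n:2][n:4][n:9][c:7]2c1`, an isomer of the reactant. It has two fused rings. One is the original six-membered ring, and the other is a new five-membered ring of four nitrogens and one carbon. That new ring runs from N1 through N2, N4, N9 and C7 back to N1, and the two rings share the atoms N1 and C7. The three azide nitrogens are now ring atoms, and the open chain is gone. The aldehyde group stays on the same ring carbon, with the same two ring neighbours bearing hydrogen, and it stands on the six-membered ring of the product.

A card of this reaction's class is counted over 57 reactions that we have computed ourselves, each with a path that joins its two ends; each is, as drawn, an azide-tetrazole ring closure; all of them start from a 2-azidopyridine with a group at position 4. A barrier counts from the minimum at the reactant end of the path; all energies are electronic, at ωB97M-V/def2-TZVP//B3LYP-D3(BJ)/def2-SVP in the gas phase. From 19.7 kcal/mol to 20.4 kcal/mol run the middle eight tenths of the card's barriers; the median of all is 20.1 kcal/mol. How far such an estimate carries, the members show: left out in turn and given the median of the others, they are missed by 0.2 kcal/mol on the mean; for 100% of them the estimate lies within two kcal/mol. This reaction's own estimate, made without it, is 20.1 kcal/mol. Computed for this reaction itself, the barrier is 20.2 kcal/mol. Among the card's barriers this one lies inside the span that holds eight of ten. The estimate is 0.1 kcal/mol too low; this miss is about as large as the card's mean error, 0.2 kcal/mol. At the saddle point, for N1-N2 eight of ten of the card's reactions have 1.97 Å to 1.99 Å, the card estimates 1.98 Å, and the calculation gives 1.98 Å. As judged by how far its bonds have changed, the saddle point is early.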